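I start where the forecaster started, with nothing but the drawn structures. The forecaster thought at once of a bimolecular substitution at a saturated carbon. It reasoned that the sulfur would come in opposite the bromine. I want the names fixed before I go on: partner A is `CC(C)(C)[S-:9]`, which bears S9, and partner B is `C#C[CH2:6][Br:5]`, which bears Br5 and C6. I read the drawing for myself. S9 carries the formal negative charge and sits on a tert-butyl group. C6 is a methylene carbon between the bromine and the alkyne. S9-C6 forms. C6-Br5 breaks. Bromide leaves with the charge. That is all the drawing says.

Now the forecaster's road to a barrier. The forecaster reasoned that a soft and polarizable thiolate should pair well with a carbon that bears a soft leaving group. It reasoned that the tert-butyl group would cost something, but that the cost should stay limited since the attacked carbon is primary. The forecaster argued that the neighbouring alkyne should spread out the developing charge at the saddle point. In the forecaster's view the polar aprotic medium would leave the thiolate less stabilised than a protic one would. From all this the forecaster expected a fairly easy climb out of the complex.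

Then its geometry. The forecaster pictured a fairly symmetric saddle point, since it thought a strong soft nucleophile and a good leaving group should share the work. It expected the two partial bonds to be equally long there. The forecaster thought that the bond to sulfur would form over a long distance since sulfur is a large atom. The forecaster concluded that the transition state should be central.

I commit to that picture and move to the calculation. Geometry comes before energy. I take the breaking bond and ask where it starts. The optimised reactant end has C6-Br5 at 2.00 Å at the reactant end of the path. At the saddle point I find C6-Br5 at 2.31 Å at the transition state. On this length, the forecast of 2.45 Å for C6-Br5 was 0.14 Å too long, which counts as a hit.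

Next the forming bond. The saddle point shows S9-C6 at 2.85 Å. The forecast of 2.45 Å for S9-C6 was 0.40 Å too short. For scale I note where this bond is going, which is S9-C6 at 1.84 Å at the product end of the path. I also check the line of attack, and the three reacting atoms make an angle S9-C6-Br5 of 161° at the transition state.

How is the charge spread? I need a convention for that: the bond orders are of Wiberg's kind, in the IAO basis and the charges are IAO charges, at B3LYP-D3(BJ)/ma-def2-SVP (with p functions on hydrogen). Sulfur begins as S9 with a charge of -0.87 e at the reactant end of the path and becomes S9 with a charge of -0.68 e at the transition state. Bromine begins as Br5 with a charge of -0.11 e at the reactant end of the path and becomes Br5 with a charge of -0.45 e at the transition state. Counted over the whole molecule, partner A has given up 0.27 e of charge at the transition state.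

Now the energy. I state the convention once: barriers are counted from the complex of the two partners; the geometries were optimised in that medium too; unless something else is named they are given in enthalpy, in a conductor-like polarizable continuum model of acetonitrile, at PBE0-D3(BJ)/def2-TZVP//B3LYP-D3(BJ)/ma-def2-SVP (with p functions on hydrogen). I ask what it costs each molecule to take its saddle-point shape. The answer is that the electronic distortion energy of partner B at B3LYP-D3(BJ)/ma-def2-SVP (with p functions on hydrogen) in a conductor-like polarizable continuum model of acetonitrile, 8.3 kcal/mol, is larger than that of partner A, 0.1 kcal/mol. Against that cost stands an electronic interaction energy of -6.9 kcal/mol between the two distorted partners at the transition state at B3LYP-D3(BJ)/ma-def2-SVP (with p functions on hydrogen) in a conductor-like polarizable continuum model of acetonitrile. The end points of the path are separated by a reaction energy of -39.0 kcal/mol in enthalpy between the minima at the two ends of the path at PBE0-D3(BJ)/def2-TZVP//B3LYP-D3(BJ)/ma-def2-SVP (with p functions on hydrogen) in a conductor-like polarizable continuum model of acetonitrile. The climb itself comes out as a barrier of 7.0 kcal/mol in enthalpy above the complex of the two partners at PBE0-D3(BJ)/def2-TZVP//B3LYP-D3(BJ)/ma-def2-SVP (with p functions on hydrogen) in a conductor-like polarizable continuum model of acetonitrile. As to that height, the blind forecast of 11.0 kcal/mol for the barrier in enthalpy above the complex of the two partners at PBE0-D3(BJ)/def2-TZVP//B3LYP-D3(BJ)/ma-def2-SVP (with p functions on hydrogen) in a conductor-like polarizable continuum model of acetonitrile was 4.0 kcal/mol too high.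

One question is left. How far along does the saddle point sit? I look at the bond orders. The new bond has a bond order of 0.25 for S9-C6 at the transition state, and the old one has a bond order of 0.58 for C6-Br5. In terms of progress, S9-C6 has covered 22% of the way to its product bond order, and C6-Br5 has covered 38% of the way to its product bond order. Over both bonds, the two forming and breaking bonds have made 30% of their change in bond order on average. Concerning the place of the saddle point on the path, the blind forecast that the transition state would be central does not hold: the saddle point is early.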